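Which bonds have to be made and broken in `CC(=O)[C:8]#[N+:4][O-:7].c1ccc([C:6]#[CH:2])nc1>>CC(=O)[c:8]1[n:4][o:7][c:6](-c2ccccn2)[cH:2]1`? As drawn, from left to right, this step is a 1,3-dipolar cycloaddition of a nitrile oxide to an alkyne.

Two new bonds have to be made, C8-C2 and O7-C6, and in the drawing you find no bond that is lost outright. What does each molecule bring to them? Take `CC(=O)[C:8]#[N+:4][O-:7]`. Its reacting chain runs from C8 through N4 to O7. C8 is joined to N4 by a triple bond, N4 carries a formal positive charge, and O7, at the end of the chain, carries a formal negative charge. On its other side C8 bears an acetyl group. Now take `[CH:2]#[C:6]c1ccccn1`. Here C2 and C6 share a triple bond. C2 is the terminal carbon of the alkyne and bears one hydrogen. C6 bears a pyridine ring, attached through the ring carbon next to the ring nitrogen. Which end meets which? Read the labels and you have it: C8 joins the terminal carbon C2, and O7 joins C6, the carbon with the pyridine ring. N4 takes part in neither new bond. And what is new in `CC(=O)[c:8]1[cH:2][c:6](-c2ccccn2)[o:7][n:4]1`? You now have a five-membered ring made of C8, N4, O7, C6 and C2, and the formal charges are gone. C8-N4 and C2-C6, each a triple bond on the left, are ring bonds on the right, and you can draw each of them as a double bond. C8 keeps its acetyl group, and C6 keeps its pyridine ring.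

Both barriers are electronic energies in the gas phase, counted from the separated molecules, on geometries from B3LYP-D3(BJ)/def2-SVP. This step's barrier reads 4.2 kcal/mol at B3LYP-D3(BJ)/def2-SVP and 10.3 kcal/mol at ωB97M-V/def2-TZVP, a move by +6.1 kcal/mol. Among the 107 steps of its class computed alike the median move is +4.4 kcal/mol; between +3.4 kcal/mol and +6.1 kcal/mol lie eight of ten: this step lies at the upper edge of that span. For a next step of this class computed alike: add the class's median to the barrier at B3LYP-D3(BJ)/def2-SVP and allow for 1.7 kcal/mol: so near the sum came to the barrier at ωB97M-V/def2-TZVP in eight of ten or more of these steps. For this step the sum is 8.6 kcal/mol and the barrier at ωB97M-V/def2-TZVP 10.3 kcal/mol: 1.7 kcal/mol apart, within the allowance.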